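`[H]/[N:8]=[C:3](N)/[CH:7]=[CH:9]\N`

Question: what does replacing the hydrogen on N8 by an amino group do to the barrier of this four-membered ring closure?

The hydrogen member is `[H]/[N:8]=[C:3](N)/[CH:7]=[CH:9]\N` and closes to `N[C:3]1=[CH:7][C@@H:9](N)[NH:8]1`. The amino member is `N/[N:8]=[C:3](N)/[CH:7]=[CH:9]\N` and closes to `N[N:8]1[C:3](N)=[CH:7][C@H:9]1N`. In both, the chain runs N8, C3, C7, C9. C3 bears an amino group, and C9 bears an amino group as well. The bond C9-N8 forms, and the reacting atoms make a ring of four. The group that varies sits directly on N8, an atom that gains a bond.

The forecaster reasoned that the lone pair of the added amino group would conjugate into the double bond at N8 and would stabilise the open form. It reasoned that this conjugation would be given up as N8 turns into a saturated ring nitrogen. The forecaster thought that the added group would place extra electron density on N8, and it thought that C9 would already be enriched by its own amino group; both ideas are probably mistaken, since an amino group on a double bond enriches the far atom rather than the one that bears it. In the forecaster's view, the two filled ends should then repel one another as they approach. Two neighbouring saturated nitrogens in the product were expected to be a further cost that would already be felt on the way up. The hydrogen member was expected to avoid all of these costs. The cost of making the small ring should be common to both members, and the forecaster concluded that the gap would be moderate.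

On the convention for the energies: barriers are counted from the minimum at the reactant end of the path; unless something else is named they are given in electronic energy, in the gas phase, at ωB97M-V/def2-TZVP//B3LYP-D3(BJ)/def2-SVP. The calculation gives the effect of the change directly: the barrier in electronic energy above the minimum at the reactant end of the path at ωB97M-V/def2-TZVP//B3LYP-D3(BJ)/def2-SVP in the gas phase of the amino member lies 3.0 kcal/mol below that of the hydrogen member. On the order of the two barriers: the blind forecast that the hydrogen member would have the lower barrier does not hold: the barrier in electronic energy above the minimum at the reactant end of the path at ωB97M-V/def2-TZVP//B3LYP-D3(BJ)/def2-SVP in the gas phase for the hydrogen member, 53.8 kcal/mol, is higher than that for the amino member, 50.8 kcal/mol. On the size of the gap: the blind forecast of 3.0 kcal/mol for the gap by which the hydrogen member would lie below the other, both barriers taken in electronic energy above the minimum at the reactant end of the path at ωB97M-V/def2-TZVP//B3LYP-D3(BJ)/def2-SVP in the gas phase, came out 6.0 kcal/mol too large.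

Next comes where each step ends, and the calculation finds that the reaction energy in electronic energy between the minima at the two ends of the path at ωB97M-V/def2-TZVP//B3LYP-D3(BJ)/def2-SVP in the gas phase for the amino member, 29.6 kcal/mol, is lower than that for the hydrogen member, 31.4 kcal/mol. As for the place of each saddle point on its path, the transition state of the hydrogen member is early, and the transition state of the amino member is central.

The charges on the two atoms that join remain to be looked at, and by bond order is meant the Wiberg bond order in the IAO basis, by charge the IAO charge, at B3LYP-D3(BJ)/def2-SVP. The changed group stands on N8. There the calculation finds that the charge on N8 at the transition state of the amino member, -0.31 e, is more positive than that at the transition state of the hydrogen member, -0.57 e. By this measure the calculation does not bear out the forecast of extra electron density on N8. At the other end of the new bond it finds that the charge on C9 at the transition state of the hydrogen member, 0.17 e, is more positive than that at the transition state of the amino member, 0.10 e. Does the charge on C9 go along with the barrier here?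

In this pair the lower barrier in electronic energy above the minimum at the reactant end of the path at ωB97M-V/def2-TZVP//B3LYP-D3(BJ)/def2-SVP in the gas phase goes with the less positive charge on C9 at the transition state.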